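On seeing the structures, the forecaster thought of an allyl group that would migrate from the ether oxygen to the free ring carbon next to it. Let us put the two drawings on the board: the ether `OCc1c[cH:8][cH:5][cH:7][c:3]1[O:10][CH2:11][CH:2]=[CH2:9]` and the dienone `OCC1=C[CH:8]=[CH:5][C@H:7]([CH2:9][CH:2]=[CH2:11])[C:3]1=[O:10]`. As drawn, O10 sits on ring carbon C3 and carries the allyl chain C11, C2, C9. C7 is the ring neighbour of C3 that still bears a hydrogen, and the hydroxymethyl group sits on the other neighbour of C3. Reading across, O10-C11 breaks and C7-C9 forms. The chain is turned end for end in the drawing, and the six-membered ring of the product is a cyclohexadienone with a carbonyl group at C3.

Now the reasoning toward the numbers. The forecaster reasoned that the ring would have to give up its delocalisation on the way to the dienone, and it reasoned that this would make the climb costlier than in an all-aliphatic rearrangement. It thought that the boat arrangement would be the poorer fold of the reacting atoms, with eclipsing contacts and weaker overlap than a chair, so it expected a further penalty on the barrier. For the geometry, the forecaster pictured the allylic ether bond as a weak one that should be clearly stretched at the saddle point. The forming carbon-carbon bond was expected to be well along too, and the forecaster thought the boat fold would bring its two ends closer than usual. Both partial bonds should then have much the same length, with the breaking one expected to be slightly the longer. Overall the forecaster judged that the bonding change would stand about midway, and so it guessed a central transition state.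

We turn to the calculation, and we begin with the geometry. The boat saddle point has a ring of six reacting atoms, and in it we find C7-C9 measuring 2.34 Å at the transition state. The forecast of 2.15 Å for C7-C9 was 0.19 Å too short. For scale, the finished bond appears as C7-C9 measuring 1.57 Å at the product end of the path. The ether bond starts with O10-C11 measuring 1.42 Å at the reactant end of the path, and the optimised saddle point has O10-C11 measuring 2.27 Å at the transition state. On that distance, the forecast of 2.25 Å for O10-C11 was 0.02 Å too short, which counts as a hit. The guess that the breaking bond would be slightly the longer did not hold: at the saddle point the forming bond is the longer of the two.

How far have the two bonds come? A word on definitions before we answer: the bond orders are of Wiberg's kind, in the IAO basis and the charges are IAO charges, at B3LYP-D3(BJ)/def2-SVP. At the saddle point we read a C7-C9 bond order of 0.30 at the transition state and an O10-C11 bond order of 0.23. Counted as progress, C7-C9 has made 32% of its change in bond order, while O10-C11 has made 76% of its change in bond order. The ring and the chain respond as well, with a C3-O10 bond order of 1.43 and a C7-C3 bond order of 1.19. In the allyl chain the computed values are a C11-C2 bond order of 1.54 and a C2-C9 bond order of 1.44. Outside the reacting ring, the calculation also finds a C7-C5 bond order of 1.30 and a C5-C8 bond order of 1.55. The oxygen goes from a charge of -0.34 e on O10 at the reactant end of the path to a charge of -0.47 e on O10 at the transition state. As for the sequence, along the path O10-C11 changes before C7-C9, and the path runs in one stage. Averaging over the pair, the two forming and breaking bonds have made 54% of their change in bond order on average at the transition state. Where does that place the saddle point along the path? The blind forecast that the transition state would be central holds: this is a central transition state.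

Only the energies remain. The convention for them: what follows is free energy (harmonic, 1 M) at ωB97M-V/def2-TZVP on geometries from B3LYP-D3(BJ)/def2-SVP in the gas phase wherever nothing else is named, with each barrier counted from the minimum at the reactant end of the path. Between the ether and the dienone the computed result is a 7.4 kcal/mol reaction energy in free energy (harmonic, 1 M) between the minima at the two ends of the path at ωB97M-V/def2-TZVP//B3LYP-D3(BJ)/def2-SVP in the gas phase. The climb to the boat saddle point comes out as a 40.9 kcal/mol barrier in free energy (harmonic, 1 M) above the minimum at the reactant end of the path at ωB97M-V/def2-TZVP//B3LYP-D3(BJ)/def2-SVP in the gas phase. The blind forecast of 37.0 kcal/mol for the barrier in free energy (harmonic, 1 M) above the minimum at the reactant end of the path at ωB97M-V/def2-TZVP//B3LYP-D3(BJ)/def2-SVP in the gas phase was 3.9 kcal/mol too low.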